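Let us start with what stands on the board. The diene partner is `Cl[c:6]1[cH:5][cH:1][cH:4]o1`, a five-membered ring with one oxygen; the chlorine sits on C6, next to that oxygen, and C4 on the other side of the oxygen carries only a hydrogen. The other partner is `[CH2:2]=[CH:9]C(=O)C(F)(F)F`: C9 bears the ketone with its trifluoromethyl group, and C2 is a plain methylene end. C6-C2 forms and C4-C9 forms, so the ring oxygen ends up as a bridge in `O=C([C@H]1C[C@]2(Cl)C=C[C@H]1O2)C(F)(F)F`. The reacting atoms make a ring of six at the saddle point, which is exo, with the ketone's carbonyl group s-cis to the reacting C2-C9 double bond.

What would one say without a computer? The forecaster reasoned that the trifluoromethyl ketone pulls electron density out of the vinyl group and that this should make the climb accessible. It thought the chlorine might dull the ring as a donor by induction. The forecaster argued that the ring's lost stabilisation should keep the climb from being small. For the reaction energy it reasoned that trading two pi bonds for two sigma bonds should leave the step downhill, and that the same lost stabilisation should hold the release back.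

Now we need a convention: unless something else is named, an energy here is an electronic energy at ωB97M-V/def2-TZVP on geometries from B3LYP-D3(BJ)/def2-SVP in the gas phase, and a barrier is counted from the separated molecules. For this saddle point we get a barrier of 15.3 kcal/mol in electronic energy above the separated molecules at ωB97M-V/def2-TZVP//B3LYP-D3(BJ)/def2-SVP in the gas phase. The blind forecast of 15.0 kcal/mol for the barrier in electronic energy above the separated molecules at ωB97M-V/def2-TZVP//B3LYP-D3(BJ)/def2-SVP in the gas phase was 0.3 kcal/mol too low, which counts as a hit. On the product side, the blind forecast of -16.0 kcal/mol for the reaction energy in electronic energy between the separate, relaxed molecules of the two sides at ωB97M-V/def2-TZVP//B3LYP-D3(BJ)/def2-SVP in the gas phase was 0.8 kcal/mol too high, which counts as a hit.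

Next we walk through the kinds of energy. With vibrations at rest included, going from electronic energy to electronic energy with zero-point energy at B3LYP-D3(BJ)/def2-SVP in the gas phase raises the barrier, counted from the separated molecules, by 1.3 kcal/mol. One step on, going from electronic energy to enthalpy at B3LYP-D3(BJ)/def2-SVP in the gas phase moves the barrier, counted from the separated molecules, by 0.6 kcal/mol, which counts as about the same. The free energy of activation is the free energy of the transition state minus that of the chosen starting point, thermal and entropic terms included. Here the calculation finds a barrier of 30.8 kcal/mol in free energy (low modes after Grimme, 1 atm) above the separated molecules at ωB97M-V/def2-TZVP//B3LYP-D3(BJ)/def2-SVP in the gas phase. With the other standard state we write down a barrier of 28.9 kcal/mol in free energy (low modes after Grimme, 1 M) above the separated molecules at ωB97M-V/def2-TZVP//B3LYP-D3(BJ)/def2-SVP in the gas phase.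

Last, the starting point of the count. The two partners can form a complex, and counting from it we have a barrier of 20.3 kcal/mol in electronic energy above the complex of the two partners at ωB97M-V/def2-TZVP//B3LYP-D3(BJ)/def2-SVP in the gas phase.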